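`CCC(=O)[C:8]1=[CH:4][C@@H:7](c2ccccc2)[N:3]=[N:6][CH2:9]1`

C7-N3 and C9-N6 are the bonds to look at in this reaction: `CCC(=O)[C:8]1=[CH:4][C@@H:7](c2ccccc2)[N:3]=[N:6][CH2:9]1>>CCC(=O)[C:8](/[CH:4]=[CH:7]/c1ccccc1)=[CH2:9].[N:3]#[N:6]`.

The step drawn here, read from left to right, is a retro-Diels-Alder loss of dinitrogen from a 3,6-dihydropyridazine to a diene.

The starting material `CCC(=O)[C:8]1=[CH:4][C@@H:7](c2ccccc2)[N:3]=[N:6][CH2:9]1` is a six-membered ring of C8, C4, C7, N3, N6 and C9. C8 and C4 share the carbon-carbon double bond of the ring, and N3 and N6 share its nitrogen-nitrogen double bond. C7 is a stereocentre: it is bonded to C4 and N3 and carries a phenyl ring and one hydrogen. C9 is a methylene carbon between N6 and C8. C8 carries a propanoyl group, a ketone carbonyl with an ethyl group on it, and C4 carries one hydrogen.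

C7-N3 breaks and C9-N6 breaks. The two nitrogens leave as dinitrogen, `[N:3]#[N:6]`, and N6-N3 changes from the double bond drawn in the ring to a triple bond. C4-C8 drops to a single bond. C7-C4 rises to a double bond, and C8-C9 rises to a double bond. In the open-chain diene `[CH2:9]=[C:8](/[CH:4]=[CH:7]/c1ccccc1)C(=O)CC`, C9 is a terminal methylene end, and the double bond between C4 and C7 is drawn trans, with the phenyl ring on C7 across from C8. C7 is no longer a stereocentre.

The geometries are those optimised in the gas phase, and a solvent model enters by single-point energies on them; barriers are told in electronic energy, at B3LYP-D3(BJ)/def2-SVP; the zero of every barrier is the reactant at its lowest located minimum. The barrier of this step is 5.2 kcal/mol in the gas phase, 5.5 kcal/mol in a conductor-like polarizable continuum model of acetonitrile; the shift with the change of medium is +0.3 kcal/mol. Looking at all 345 counted steps of this class, the same change of medium shifts the barrier by +1.9 kcal/mol in the median, and by +0.8 kcal/mol to +2.3 kcal/mol in eight of ten; this step, itself counted, lies below that span. Should a further step of the class come up, the estimate of the barrier in the conductor-like model of acetonitrile is the value in the gas phase plus 1.9 kcal/mol; the margin that goes with the estimate is 1.1 kcal/mol, the span's greatest distance from the median; the margin is on the shift alone, not on how true the continuum model is; with 1.1 kcal/mol of margin on 1.9 kcal/mol, eight cases of ten share the sign of the shift, while its size runs from +0.8 kcal/mol to +2.3 kcal/mol. For the step at hand, 5.2 kcal/mol plus 1.9 kcal/mol gives 7.1 kcal/mol; the calculation in the conductor-like model of acetonitrile gives 5.5 kcal/mol, a distance of 1.6 kcal/mol, outside the margin; without the 1.9 kcal/mol of the rule the gap is 0.3 kcal/mol, the smaller of the two: here the 1.9 kcal/mol takes the estimate further off.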